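Start with what the drawing alone allows. In `O=[C:6]=[CH:4]Br`, C4 carries a bromine and a hydrogen and is doubly bonded to C6, and C6 is doubly bonded to its own oxygen. In `COC([CH:1]=[O:8])OC`, C1 is an aldehyde carbon: it carries a hydrogen, O8 is its carbonyl oxygen, and its neighbouring carbon bears two methoxy groups. Two bonds form: C4-C1 and C6-O8. C4-C6 and C1-O8 each drop to a single bond. The product `COC(OC)[C@@H]1OC(=O)[C@H]1Br` is drawn with a four-membered ring of three carbons and one oxygen.

None of that gives a height. What has to be known? How high is the barrier of this step, and how far does that figure depend on the level used?

The saddle point and the minima on both sides were optimised at B3LYP-D3(BJ)/def2-SVP, and every other level here is a single point on those structures. The level is B3LYP-D3(BJ)/def2-SVP in the gas phase and the energies are given in electronic energy, unless something else is named; a barrier is counted from the separated molecules.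

How much hangs on that choice? Begin with the basis set alone: going from B3LYP-D3(BJ)/def2-SVP to B3LYP-D3(BJ)/def2-TZVP//B3LYP-D3(BJ)/def2-SVP, in electronic energy in the gas phase, raises the barrier, counted from the separated molecules, by 3.1 kcal/mol. Now a different functional, with a different basis set beside it: going from B3LYP-D3(BJ)/def2-SVP to M06-2X/6-31G(d)//B3LYP-D3(BJ)/def2-SVP, in electronic energy in the gas phase, raises the barrier, counted from the separated molecules, by 1.5 kcal/mol. The next level keeps the basis set of the geometry's own level and changes the functional: going from B3LYP-D3(BJ)/def2-SVP to ωB97X-D/def2-SVP//B3LYP-D3(BJ)/def2-SVP, in electronic energy in the gas phase, raises the barrier, counted from the separated molecules, by 3.9 kcal/mol. That same functional then goes with the basis set of the opening comparison: going from B3LYP-D3(BJ)/def2-SVP to ωB97X-D/def2-TZVP//B3LYP-D3(BJ)/def2-SVP, in electronic energy in the gas phase, raises the barrier, counted from the separated molecules, by 6.4 kcal/mol. One functional remains, on that same basis set: going from B3LYP-D3(BJ)/def2-SVP to ωB97M-V/def2-TZVP//B3LYP-D3(BJ)/def2-SVP, in electronic energy in the gas phase, raises the barrier, counted from the separated molecules, by 4.4 kcal/mol.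

Those are differences. What are the barriers themselves, in the same sequence? The geometry's own level stands at the start, with a barrier of 11.4 kcal/mol in electronic energy above the separated molecules at B3LYP-D3(BJ)/def2-SVP in the gas phase. Its functional on the other basis set brings a barrier of 14.6 kcal/mol in electronic energy above the separated molecules at B3LYP-D3(BJ)/def2-TZVP//B3LYP-D3(BJ)/def2-SVP in the gas phase. The next entry is a barrier of 13.0 kcal/mol in electronic energy above the separated molecules at M06-2X/6-31G(d)//B3LYP-D3(BJ)/def2-SVP in the gas phase. Then the calculation has a barrier of 15.3 kcal/mol in electronic energy above the separated molecules at ωB97X-D/def2-SVP//B3LYP-D3(BJ)/def2-SVP in the gas phase. With the basis set changed comes a barrier of 17.9 kcal/mol in electronic energy above the separated molecules at ωB97X-D/def2-TZVP//B3LYP-D3(BJ)/def2-SVP in the gas phase. The sequence closes on a barrier of 15.8 kcal/mol in electronic energy above the separated molecules at ωB97M-V/def2-TZVP//B3LYP-D3(BJ)/def2-SVP in the gas phase.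

One quantity stays open: what separates the two sides of the reaction, level by level? The geometry's own level has a reaction energy in electronic energy between the separate, relaxed molecules of the two sides at B3LYP-D3(BJ)/def2-SVP in the gas phase that comes to -41.2 kcal/mol. Its functional on the other basis set brings a reaction energy in electronic energy between the separate, relaxed molecules of the two sides at B3LYP-D3(BJ)/def2-TZVP//B3LYP-D3(BJ)/def2-SVP in the gas phase that comes to -34.5 kcal/mol. Next stands a reaction energy in electronic energy between the separate, relaxed molecules of the two sides at M06-2X/6-31G(d)//B3LYP-D3(BJ)/def2-SVP in the gas phase that comes to -46.7 kcal/mol. The following entry is a reaction energy in electronic energy between the separate, relaxed molecules of the two sides at ωB97X-D/def2-SVP//B3LYP-D3(BJ)/def2-SVP in the gas phase that comes to -46.3 kcal/mol. With the basis set changed, the calculation has a reaction energy in electronic energy between the separate, relaxed molecules of the two sides at ωB97X-D/def2-TZVP//B3LYP-D3(BJ)/def2-SVP in the gas phase that comes to -40.1 kcal/mol. The sequence ends with a reaction energy in electronic energy between the separate, relaxed molecules of the two sides at ωB97M-V/def2-TZVP//B3LYP-D3(BJ)/def2-SVP in the gas phase that comes to -41.3 kcal/mol.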